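Look at `O=[S:4]1(=O)[CH2:7][CH:5]=[CH:8][C@@H:9]1c1ccoc1` as drawn, and you find the whole step inside one ring. Count that ring and you get five atoms, one sulfur and four carbons. S4 carries two oxygens and is bonded to two carbons: C7, a methylene end, and C9, which bears a hydrogen and a furan ring. What lies between those two carbons? The double bond C5-C8, with C5 next to C7 and C8 next to C9.

What has to change in `O=[S:4]1(=O)[CH2:7][CH:5]=[CH:8][C@@H:9]1c1ccoc1>>O=[S:4]=O.c1cc(/[CH:9]=[CH:8]\[CH:5]=[CH2:7])co1`? The C7-S4 bond breaks and the C9-S4 bond breaks, so the sulfur leaves with its two oxygens as `O=S=O`. C7-C5 rises to a double bond, C8-C9 rises to a double bond, and C5-C8 drops to a single bond. You are left with the open chain `[CH2:7]=[CH:5]/[CH:8]=[CH:9]\c1ccoc1`, the furan ring still on C9.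

Now the open questions. How high is the barrier of this step? From which point do you count it? Does the answer hold when you change the method of calculation, and when you surround the molecule with a continuum?

Before any number, fix the convention: what follows is electronic energy at ωB97M-V/def2-TZVP on geometries from B3LYP-D3(BJ)/def2-SVP in the gas phase wherever nothing else is named, with each barrier counted from the reactant at its lowest located minimum. On that footing the calculation finds a barrier of 34.1 kcal/mol in electronic energy above the reactant at its lowest located minimum at ωB97M-V/def2-TZVP//B3LYP-D3(BJ)/def2-SVP in the gas phase.

Where else can the count start? Take the path itself, and the same saddle point carries a barrier of 33.9 kcal/mol in electronic energy above the minimum at the reactant end of the path at ωB97M-V/def2-TZVP//B3LYP-D3(BJ)/def2-SVP in the gas phase.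

Now turn to the method of calculation. What does each one give for this saddle point? With the saddle point and the minima on both sides kept as optimised at B3LYP-D3(BJ)/def2-SVP, the barrier in electronic energy above the reactant at its lowest located minimum in the gas phase comes to 18.7 kcal/mol at B3LYP-D3(BJ)/def2-SVP, 21.8 kcal/mol at B3LYP/6-31G(d), 29.4 kcal/mol at M06-2X/6-31G(d), 31.8 kcal/mol at PBE0-D3(BJ)/def2-TZVP and 34.1 kcal/mol at ωB97M-V/def2-TZVP.

How do you measure those numbers against one another? Use the level that made the geometries as your yardstick. Here, set against B3LYP-D3(BJ)/def2-SVP, B3LYP/6-31G(d)//B3LYP-D3(BJ)/def2-SVP raises the barrier, counted from the reactant at its lowest located minimum, by 3.1 kcal/mol, both in electronic energy in the gas phase. Next, set against B3LYP-D3(BJ)/def2-SVP, M06-2X/6-31G(d)//B3LYP-D3(BJ)/def2-SVP raises the barrier, counted from the reactant at its lowest located minimum, by 10.7 kcal/mol, both in electronic energy in the gas phase. Then, set against B3LYP-D3(BJ)/def2-SVP, PBE0-D3(BJ)/def2-TZVP//B3LYP-D3(BJ)/def2-SVP raises the barrier, counted from the reactant at its lowest located minimum, by 13.1 kcal/mol, both in electronic energy in the gas phase.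

Last comes the surrounding medium, with two solvents, each through two continuum models. What happens with the first solvent? In one model, going from the gas phase to a conductor-like polarizable continuum model of acetonitrile at B3LYP-D3(BJ)/def2-SVP, in electronic energy, raises the barrier, counted from the reactant at its lowest located minimum, by 1.3 kcal/mol. In its other model, going from the gas phase to the SMD (solvation model based on density) continuum model of acetonitrile at B3LYP-D3(BJ)/def2-SVP, in electronic energy, raises the barrier, counted from the reactant at its lowest located minimum, by 1.1 kcal/mol.

And the second solvent? Here, going from the gas phase to a conductor-like polarizable continuum model of toluene at B3LYP-D3(BJ)/def2-SVP, in electronic energy, moves the barrier, counted from the reactant at its lowest located minimum, by 0.7 kcal/mol, which counts as about the same. Finally, going from the gas phase to the SMD (solvation model based on density) continuum model of toluene at B3LYP-D3(BJ)/def2-SVP, in electronic energy, moves the barrier, counted from the reactant at its lowest located minimum, by 0.3 kcal/mol, which counts as about the same.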